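`C/[CH:1]=[CH:7]/[CH-:3][N+:6](c1cc(F)cc(F)c1)=[CH2:9]>>C[C@@H:1]1[CH2:9][N:6](c2cc(F)cc(F)c2)[CH:3]=[CH:7]1`

`C/[CH:1]=[CH:7]/[CH-:3][N+:6](c1ccc(C#N)cc1)=[CH2:9]>>C[C@H:1]1[CH2:9][N:6](c2ccc(C#N)cc2)[CH:3]=[CH:7]1`

Taken from left to right as drawn, each of the two reactions is a 1,5-electrocyclisation of a C-vinyl azomethine ylide.

One group separates the two structures: the aryl ring on N6 is 3,5-difluorophenyl in the 3,5-difluorophenyl member and 4-cyanophenyl in the 4-cyanophenyl member. The left-hand side of each reaction is an open chain. C1 carries a methyl group and is double-bonded to C7, and C7 is singly bonded to C3. C3 bears a formal negative charge and is bonded to N6, which bears a formal positive charge and is double-bonded to the methylene end, C9. The right-hand side is a neutral five-membered ring made of C1, C7, C3, N6 and C9. In both reactions, C9-C1 is the new bond, and it closes that ring. C3-C7 rises to a double bond. C7-C1 drops to a single bond, and so does N6-C9. Both formal charges are gone from the right-hand side. The aryl ring sits directly on N6 on both sides of each reaction, and N6 is an atom whose bonds change. The two fluorines and the cyano group stand further off, on that aryl ring.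

Which member has the lower, that is the more negative, reaction energy is said only for differences above 1.0 kcal/mol; structures are not part of the comparison: reactants and products are the gas-phase ones in both media; what is compared throughout is the electronic reaction energy at B3LYP-D3(BJ)/def2-SVP; for both members the reaction energy is taken between the reactant and the product, each at its lowest located minimum, right-hand side less left-hand side.

Taken in the gas phase, the reaction energy is -44.2 kcal/mol in the 3,5-difluorophenyl member's case and -45.1 kcal/mol in the 4-cyanophenyl member's; the two differ by 0.9 kcal/mol: too close to call.

In a conductor-like polarizable continuum model of acetonitrile, -44.8 kcal/mol is computed as the reaction energy of the 3,5-difluorophenyl member, -46.5 kcal/mol as that of the 4-cyanophenyl member; the 4-cyanophenyl member's reaction energy is the lower of the two, by 1.7 kcal/mol.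

The difference, the 4-cyanophenyl member's reaction energy less the 3,5-difluorophenyl member's, is what a formal exchange would cost or give: the 4-cyanophenyl member's reaction forwards together with the 3,5-difluorophenyl member's backwards.

Putting the conductor-like model of acetonitrile in place of the gas phase shifts the 3,5-difluorophenyl member's reaction energy by -0.6 kcal/mol and the 4-cyanophenyl member's by -1.4 kcal/mol; that takes the difference from -0.9 kcal/mol to -1.7 kcal/mol: a change of 0.8 kcal/mol.

The count for this class covers 154 pairs built from 112 reactions: 0.7 kcal/mol is the median size of a difference's change, 1.5 kcal/mol that of a reaction energy's shift; in eight pairs out of ten the change is 1.6 kcal/mol or less; a lower member can be named in the gas phase in 132 pairs: in the conductor-like model of acetonitrile the same member is lower in 118, the other in 1, and the call is too close in 13; this pair was itself counted for the class.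

For a pair of the class that was not counted, no correction is applied: the difference in the gas phase is taken over in the conductor-like model of acetonitrile, and eight times out of ten that misses by 1.6 kcal/mol or less; of the 132 ranked pairs the ranking survives in 118; for a single reaction energy the median shift is 1.5 kcal/mol: at least twice a difference's 0.7 kcal/mol; the accuracy of the continuum model is not what these counts test.

Held against that rule, this pair's difference changes by 0.8 kcal/mol, within the rule's 1.6 kcal/mol; the call is too close in the gas phase; in the conductor-like model of acetonitrile the lower reaction energy belongs to the 4-cyanophenyl member.

How often such an estimate holds was counted on some computed cases of the class; for further cases it may hold less often.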